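On seeing `O(CC)C([C@@H]1S([C@@H](C(=O)OCC)[C@@H]([N+:3]([C@H]1c1ncccc1)([CH2:6][CH:1]=[CH2:8])[O-:4])c1ccccn1)(=O)=O)=O>>S1(=O)([C@@H](C(OCC)=O)[C@H](c2ccccn2)[N:3]([O:4][CH2:8][CH:1]=[CH2:6])[C@@H](c2ccccn2)[C@@H]1C(OCC)=O)=O`, the forecaster reasoned that the charge-separated nitrogen-oxygen unit should be neutralised. It reasoned that a weak bond to a quaternary nitrogen would give way to a carbon-oxygen bond.

As drawn, the step is a [2,3]-sigmatropic shift of an N-allyl amine oxide.

What changes between the drawn structures? The ring of the reactant has six members: one nitrogen, one sulfur and four carbons. Two of those carbons bear pyridyl groups and two bear ester groups. In the drawn step C8-O4 forms and C6-N3 breaks. C1-C6 turns into a double bond and C8-C1 falls to a single bond.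

How high should the barrier be? The forecaster reasoned that the sulfone, ester and pyridyl groups should pull electron density from the ring. It reasoned that this should make the amine a better leaving partner. Against this, it expected the oxide oxygen to be a weaker nucleophile. The forecaster judged that contacts between O4 and nearby ring hydrogens might stabilise the reactant and add back some of the barrier. The forecaster judged that these effects would partly offset each other.

How far should the two bonds have changed at the transition state? The forecaster reasoned that a strongly downhill step should have an early to moderately early transition state. It reasoned that both partners should be engaged together. C6-N3 was expected to stretch clearly beyond its length in the reactant. C8-O4 was expected to remain long at that point.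

How high is the barrier in the calculation? The origin of both geometries and energies is the neural network potential OrbMol v2. Gas-phase electronic energy is meant, measured from the minimum on the reactant side, where nothing else is named. The calculation gives a 21.8 kcal/mol barrier. The blind guess of 17.0 kcal/mol for the barrier ended up 4.8 kcal/mol too low. For the step as a whole there is a reaction energy of -16.4 kcal/mol from the first minimum to the last. The path started from a single initial conformer.

What do the bonds of the allyl chain look like at the saddle point? The bond orders are of Wiberg's kind, computed with GFN2-xTB. The computed structure has C1-C6 with a bond order of 1.42 at the saddle and C8-C1 with a bond order of 1.50. Beside them stand C6-N3 with a bond order of 0.40 and C8-O4 with a bond order of 0.36.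

How far has the bond from nitrogen to the allyl chain stretched? The computed structures show C6-N3 of length 1.52 Å at the path's start and a C6-N3 distance of 1.97 Å at the saddle point. The guess of 1.95 Å for C6-N3 turned out 0.02 Å too short.

And the new carbon-oxygen bond? The two structures have a C8-O4 distance of 1.43 Å at the product end and a C8-O4 distance of 2.03 Å at the transition state. The guess of 2.10 Å for C8-O4 proved 0.07 Å too long. The potential imitates ωB97M-V/def2-TZVPD. To match DFT on like steps, the energy of the saddle point was lowered by three tenths of a kcal/mol.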